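The methylthio member: `CC[C:2]#[N+:5][CH2-:9].CS[C:7]#[CH:4]>>CC[C:2]1=[N:5][CH2:9][C:7](SC)=[CH:4]1`

The 2-thienyl member: `CC[C:2]#[N+:5][CH2-:9].c1csc([C:7]#[CH:4])c1>>CC[C:2]1=[N:5][CH2:9][C:7](c2cccs2)=[CH:4]1`

The two reactions shown share their class: either one, taken from left to right as drawn, is a 1,3-dipolar cycloaddition of a nitrile ylide to an alkyne.

One group differs between the two reactions: C7 carries a methylthio group in the methylthio member and a 2-thienyl group in the 2-thienyl member. The left-hand side of each holds two molecules. One is the nitrile ylide: an ethyl group stands on C2, C2 is triple-bonded to N5, N5 bears the positive formal charge, and C9 is a methylene end with the negative one. The other is a terminal alkyne, with C4 bearing its hydrogen and C7 the varied group. The right-hand side of each is one molecule built on a five-membered ring. The ring atoms, in order, are C2, N5, C9, C7 and C4. Two bonds are new there, C2-C4 and C9-C7. The triple bonds between C4 and C7 and between C2 and N5 are double bonds on the right, and the formal charges are gone. No bond is lost outright. On both sides the varied group stands directly on C7, an atom whose bonds change. It is attached through sulfur in the methylthio member and through a ring carbon next to the ring's sulfur in the 2-thienyl member.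

The reaction energies compared come from the single level B3LYP-D3(BJ)/def2-SVP, for the gas phase; structures are not part of the comparison: reactants and products are those of B3LYP-D3(BJ)/def2-SVP, and so are the harmonic frequencies; one definition serves both members: right-hand side less left-hand side, taken between the separate, relaxed molecules of the two sides; two reaction energies within 1.0 kcal/mol of each other are too close to call; otherwise the more negative one is named as the lower; the conditions behind a free energy are an ideal gas at 1 atm for each molecule, and 298.15 K; a product that is one molecule has less free motion than the two reactants had, and only the free energy counts that loss of entropy.

In electronic energy, -97.5 kcal/mol is computed as the reaction energy of the methylthio member, -95.2 kcal/mol as that of the 2-thienyl member, so that the methylthio member lies 2.3 kcal/mol lower.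

The methylthio member's reaction energy in free energy amounts to -78.0 kcal/mol, the 2-thienyl member's to -76.3 kcal/mol; the methylthio member's reaction energy is the lower of the two, by 1.7 kcal/mol.

The 2-thienyl member's reaction energy less the methylthio member's equals the energy of an exchange on paper, in which the 2-thienyl member's reaction runs forwards and the methylthio member's backwards.

As the kind of energy changes, the methylthio member's reaction energy shifts by +19.5 kcal/mol, the 2-thienyl member's by +18.9 kcal/mol; with its sign, the difference is +2.3 kcal/mol before and +1.7 kcal/mol after the change, 0.6 kcal/mol apart.

For this class the count runs over 330 pairs, which draw on 305 reactions: a reaction energy shifts by 19.2 kcal/mol in the median, a difference by 0.4 kcal/mol (sizes only); eight in ten differences change by 0.8 kcal/mol at most; a lower member can be named in electronic energy in 193 pairs: in free energy the same member is lower in 169, the other in none, and the call is too close in 24; the pairs counted for the class include this pair.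

If a pair is a new one of this class, the difference in electronic energy is kept as the estimate in free energy, with 0.8 kcal/mol either way covering eight cases out of ten; in 169 of the 193 ranked pairs the lower member stays the same; single reaction energies are shifted at least twice as much, 19.2 kcal/mol against 0.4 kcal/mol in the median; the counts compare one setting with the other and give no verdict on the harmonic treatment.

Carried over unchanged, this pair's difference would be off by 0.6 kcal/mol, within the 0.8 kcal/mol allowed; the ranking is the same both times: the methylthio member lies lower in electronic energy and in free energy.

How often such an estimate holds was counted on some computed cases of the class; for further cases it may hold less often.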